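`C[C:8]#[N+:2][O-:3].O=C1C=CC(=O)[CH:9]=[C:6]1Cl`

Each quinone in this series carries one group on C6, while its neighbour C9 carries hydrogen. That group is a chlorine atom in the chloro member `O=C1C=CC(=O)[C:6](Cl)=[CH:9]1`, a bromine atom in the bromo member `O=C1C=CC(=O)[C:6](Br)=[CH:9]1`, a fluorine atom in the fluoro member `O=C1C=CC(=O)[C:6](F)=[CH:9]1` and an acetyl group in the acetyl member `CC(=O)[C:6]1=[CH:9]C(=O)C=CC1=O`. C6 and C9 each stand next to a ring carbonyl carbon. The partner is always the same nitrile oxide `C[C:8]#[N+:2][O-:3]`, with a methyl group on C8 and with N2 between C8 and O3. The chloro member can stand for all four: `C[C:8]#[N+:2][O-:3].O=C1C=CC(=O)[CH:9]=[C:6]1Cl>>C[C:8]1=[N:2][O:3][C@H:9]2C(=O)C=CC(=O)[C@@:6]12Cl`. Two new bonds form in every member, C8-C6 and O3-C9, while C8-N2 drops from a triple to a double bond and C6-C9 drops to a single bond. The reacting atoms C8, N2, O3, C9 and C6 form a ring of five atoms at the transition state. In the drawn product, this new ring shares C6 and C9 with the six-membered ring of the quinone, whose other carbon-carbon double bond remains in place. O3 ends on the carbon that bears hydrogen, and C8 ends on the carbon that bears the varied group. C6 is then bonded to C8, C9, a ring carbonyl carbon and that group. The varied group therefore sits directly on a reacting atom. As drawn, the members fall into two groups: three put a single halogen atom on C6, and one puts the carbonyl carbon of the acetyl group there.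

From these structures the forecaster reasoned that the addition would be governed by the height of the acceptor orbital of the double bond and by the ease of distorting that bond. It reasoned that the acetyl carbonyl would conjugate with the double bond and pull the acceptor orbital further down. The forecaster judged that this would make acetyl the strongest activator in the set, with the lowest barrier. The forecaster thought that each halogen would help by inductive withdrawal, but that its lone pairs would push electron density into the double bond. That donation was thought to raise the acceptor orbital and stiffen the alkene against distortion. The forecaster reasoned that good overlap would make this donation strongest for fluorine and that diffuse lone pairs would make it weakest for bromine. Chlorine should fall between them. The forecaster expected that the barrier among these three would be smallest for bromo, next for chloro and largest for fluoro.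

The barriers come next. What follows is electronic energy at ωB97M-V/def2-TZVP on geometries from B3LYP-D3(BJ)/def2-SVP in the gas phase wherever nothing else is named, with each barrier counted from the separated molecules. The blind forecast that the barriers would rise in the order the acetyl member, the bromo member, the chloro member and the fluoro member holds as far as the calculation tells them apart: in rising order of the barrier in electronic energy above the separated molecules at ωB97M-V/def2-TZVP//B3LYP-D3(BJ)/def2-SVP in the gas phase: the acetyl member, 5.6 kcal/mol; the bromo member, 9.5 kcal/mol, and the chloro member, 10.4 kcal/mol, about the same; the fluoro member, 12.1 kcal/mol. These values span a range of 6.5 kcal/mol between the lowest and the highest value of the barrier in electronic energy above the separated molecules at ωB97M-V/def2-TZVP//B3LYP-D3(BJ)/def2-SVP in the gas phase in the series.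

Each ring closure also has an overall energy change. Formation of `CC1=NO[C@H]2C(=O)C=CC(=O)[C@@]12Cl` comes with a reaction energy for the chloro member of -38.5 kcal/mol in electronic energy between the separate, relaxed molecules of the two sides at ωB97M-V/def2-TZVP//B3LYP-D3(BJ)/def2-SVP in the gas phase. Next comes `CC1=NO[C@@H]2C(=O)C=CC(=O)[C@]12Br`, with a reaction energy for the bromo member of -39.5 kcal/mol in electronic energy between the separate, relaxed molecules of the two sides at ωB97M-V/def2-TZVP//B3LYP-D3(BJ)/def2-SVP in the gas phase. For `CC1=NO[C@H]2C(=O)C=CC(=O)[C@@]12F` the calculation gives a reaction energy for the fluoro member of -38.3 kcal/mol in electronic energy between the separate, relaxed molecules of the two sides at ωB97M-V/def2-TZVP//B3LYP-D3(BJ)/def2-SVP in the gas phase. The product `CC(=O)[C@]12C(=O)C=CC(=O)[C@H]1ON=C2C` carries a reaction energy for the acetyl member of -40.2 kcal/mol in electronic energy between the separate, relaxed molecules of the two sides at ωB97M-V/def2-TZVP//B3LYP-D3(BJ)/def2-SVP in the gas phase. Does the reaction energy go along with the barrier here?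
Among the four members, in every pair that differs in both, the lower barrier in electronic energy above the separated molecules at ωB97M-V/def2-TZVP//B3LYP-D3(BJ)/def2-SVP in the gas phase goes with the lower reaction energy between the separate, relaxed molecules of the two sides; in two further pairs the barrier differs though the reaction energy does not.

Attention now moves to the transition states. The bond orders are of Wiberg's kind, in the IAO basis and the charges are IAO charges, at B3LYP-D3(BJ)/def2-SVP. The transition state is early in all four members. How far have the two new bonds come at that point? C8-C6 has made 35% of its change in bond order at the transition state of the chloro member, and O3-C9 has made 31% of its change in bond order. C8-C6 has made 35% of its change in bond order at the transition state of the bromo member, and O3-C9 has made 31% of its change in bond order. C8-C6 has made 37% of its change in bond order at the transition state of the fluoro member, and O3-C9 has made 30% of its change in bond order. C8-C6 has made 30% of its change in bond order at the transition state of the acetyl member, and O3-C9 has made 34% of its change in bond order. O3-C9 and C8-C6 are about equally far along at the transition state of the acetyl member.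

At the nitrile oxide atoms, the calculation places a charge of 0.09 e on C8 at the transition state of the chloro member beside a charge of -0.28 e on O3. The next pairing is a charge of 0.09 e on C8 at the transition state of the bromo member with a charge of -0.28 e on O3. Then comes a charge of 0.07 e on C8 at the transition state of the fluoro member with a charge of -0.27 e on O3. The final pair is a charge of 0.10 e on C8 at the transition state of the acetyl member with a charge of -0.27 e on O3.

The substituted carbon comes next. In rising order of the charge on C6 at the transition state: the acetyl member, -0.13 e, and the bromo member, -0.13 e, about the same; the chloro member, -0.08 e; the fluoro member, 0.22 e. Does this charge go along with the barrier?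
Among the four members, in every pair that differs in both, the lower barrier in electronic energy above the separated molecules at ωB97M-V/def2-TZVP//B3LYP-D3(BJ)/def2-SVP in the gas phase goes with the more negative charge on C6 at the transition state; in one further pair the barrier differs though that charge does not.

The carbon that bears hydrogen remains. In rising order of the charge on C9 at the transition state: the fluoro member, -0.17 e; the bromo member, -0.13 e, and the chloro member, -0.13 e, about the same; the acetyl member, -0.09 e. Does this charge go along with the barrier?
Among the four members, in every pair that differs in both, the lower barrier in electronic energy above the separated molecules at ωB97M-V/def2-TZVP//B3LYP-D3(BJ)/def2-SVP in the gas phase goes with the less negative charge on C9 at the transition state.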